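In the reactant `C[C:1]#[N+:5][CH-:6][C:8](Oc1ccccc1)=[CH2:3]`, a methyl group sits on C1, a phenoxy group is bound through its oxygen to C8, C6 carries one hydrogen and C3 is a methylene end; the product as drawn is `C[C:1]1=[N:5][CH:6]=[C:8](Oc2ccccc2)[CH2:3]1`. The step drawn here, read from left to right, is a 1,5-electrocyclisation of a C-vinyl nitrile ylide. The reactant is an open five-atom chain, C1, N5, C6, C8 and C3, with a formal positive charge on N5 and a formal negative charge on the neighbouring C6. C1 is joined to N5 by a triple bond and C8 to C3 by a double bond, while the bond from C6 to C8 is drawn single. The product is a neutral five-membered ring of the same five atoms, one nitrogen and four carbons. The one new bond is C1-C3, which joins the two ends of the chain, and no bond is gone. C1-N5 is a double bond on the product side, with N5 standing in the ring between C1 and C6. C8-C3 drops to a single bond, and C6-C8 rises to a double bond. C3 is now a ring methylene carbon between C1 and C8. The geometries come from B3LYP-D3(BJ)/def2-SVP and stay the same at both levels; a reaction energy is the difference between the reactant and the product, each at its lowest located minimum; the energies are electronic, in the gas phase. The reaction energy of this step is -38.9 kcal/mol at B3LYP-D3(BJ)/def2-SVP, -47.1 kcal/mol at ωB97M-V/def2-TZVP, a shift of -8.2 kcal/mol. In this class, with 99 steps counted, shifts run from -9.8 kcal/mol to -7.5 kcal/mol in eight cases of ten, with a median of -8.9 kcal/mol; among those counted, this step lies inside that span. For a further step in this class, take 8.9 kcal/mol off the value at B3LYP-D3(BJ)/def2-SVP, and the result estimates its reaction energy at ωB97M-V/def2-TZVP; the margin is 1.4 kcal/mol (how far the span above reaches from its median); it is the shift's spread that the margin measures: how near either level comes to the true value is another matter. Worked on this step, -38.9 kcal/mol less 8.9 kcal/mol makes -47.8 kcal/mol, where ωB97M-V/def2-TZVP gives -47.1 kcal/mol; 0.7 kcal/mol apart, inside the margin.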